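The part that moves is the amide link, a carbonyl carbon bonded to a nitrogen that bears a hydrogen and a ring carbon. Compound P, `n1c2NC(=C[C@H](n2n[c:2]1[NH:1][C:4](=[O:3])[CH2:6]Cc1ccccc1)c1ccccc1)C`, has it at C4-N1: H1 sits on N1, and C2 belongs to a triazole ring fused to a partly saturated ring with phenyl and methyl groups. The carbonyl carbon C4 also holds C6, the start of an open chain ending in phenyl. Compound Q, `c1c(ccc(c1)CCOc1c(ccc2c1c(=O)[nH][c:13]([C:7](=[O:12])[NH:10][c:11]1[cH:14]ccc(CC)c1)[n:9]2)F)C(O)=O`, has it at C7-N10: H10 sits on N10, and C11 belongs to a benzene ring with an ethyl group. Here the carbonyl carbon C7 holds C13, a ring carbon of a quinazolinone, and N9 is the bare ring nitrogen beside C13. The far edge of that ring system holds a fluorine and an ether arm ending in benzoic acid. Alike in both: the carbonyl, the hydrogen on nitrogen, an aromatic ring on nitrogen. Different: a triazole against a benzene ring on nitrogen, and an open chain against a ring on the carbonyl carbon.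

In each the step is a rotation around the bond from carbon to nitrogen in an N-aryl amide. Every figure below has a single origin. The origin of both energies and geometries is a neural network potential, OrbMol v2. Before any energy, the bookkeeping. Values are gas-phase electronic energy, counted from the starting minimum. Getting over takes a climb of 13.8 kcal/mol to the saddle point for compound P. Each barrier comes from one starting conformer only. End minus start of compound P is 0.5 kcal/mol, too little to call one the lower. The side of O3 of compound P is held by H1 in the starting form and by C2 in the final form. At the top of the barrier C4-N1 of compound P comes to 1.46 Å; it is 1.38 Å in the starting form and 1.38 Å in the final form. A turn about C2-N1 of compound P comes with the motion, and a turn about C4-C6 of compound P comes with the motion.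

Now the other amide. The side of O12 of compound Q is held by C11 in the starting form and by H10 in the final form. In the starting form the dihedral angle O12-C7-N10-H10 of compound Q is about 175°, at the top of the barrier 116°, in the final form about 5°. In the starting form the torsion O12-C7-N10-C11 of compound Q is about 5°, at the top of the barrier -115°, in the final form about 170°. At the top of the barrier C11 and H10 of compound Q straddle the carbonyl plane and lean away from O12. C7-N10 of compound Q goes from 1.34 Å in the starting form to 1.42 Å at the top of the barrier and to 1.35 Å in the final form. C7-C13 of compound Q is 1.52 Å at all three points. The angle sum at N10 of compound Q moves from 359° through about 340° at the top of the barrier to 358°. Now track the ring next door. In the starting form the distance H10···N9 of compound Q is 2.2 Å, at the top of the barrier 2.8 Å, in the final form 3.9 Å. A turn about C11-N10 of compound Q comes with the motion. At the top of the barrier the tilt about C11-N10, counted from flat, of compound Q comes to about 35°; it is about 15° in the starting form and about 80° in the final form. This one demands a climb of 19.1 kcal/mol to the saddle point for compound Q, against a barrier of 12.9 kcal/mol for the way back of compound Q. Counted from the start, the final form of compound Q is 6.2 kcal/mol higher.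

A margin note on the method. OrbMol v2 approximates ωB97M-V in def2-TZVPD. Now set the climbs side by side. From compound P to compound Q the barrier goes up by 5.3 kcal/mol. Next, the reading of that gap. These are different molecules, so a gap in barrier need not come from the axis alone. Last, the path itself. One way over the top was computed per molecule, and more may exist.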